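Read from the structures, the reaction `Cl/[CH:6]=[CH:9]/[CH:7]=[O:2].CO[C:4](C)=[CH2:8]>>CO[C@:4]1(C)[O:2][CH:7]=[CH:9][C@H:6](Cl)[CH2:8]1` places chlorine on C6, which is joined to C9, and C9 in turn is joined to the aldehyde carbon C7 and its oxygen O2. On the other partner, C4 bears a methoxy group and a methyl group and is doubly bonded to the methylene end C8. As drawn, from left to right, this step is a hetero-Diels-Alder reaction of a heterodiene with an alkene. C6-C8 and O2-C4 form, C9-C7 rises to a double bond, and C6-C9, C7-O2 and C8-C4 each drop to a single bond. The product `CO[C@@]1(C)C[C@@H](Cl)C=CO1` holds a six-membered ring.

From these structures the forecaster reasoned that C6 would be the electrophilic end of the chlorinated partner. The chlorine should reinforce that character. The forecaster argued that the methoxy and methyl groups would make C4 strongly cationic once C8 had begun to bond. C6-C8 should then run ahead at the transition state, and O2-C4 should lag. The forecaster expected a single transition state with no intermediate, the ring closing in the same descent. In the forecaster's view the transition state would be central for bond formation. The forecaster also reasoned that the addition would be facile and committed itself to a figure for the barrier.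

Two conventions apply from here on. For the energies, the level is B3LYP-D3(BJ)/def2-SVP in the gas phase, the energies are given in electronic energy and a barrier is counted from the complex of the two partners, unless something else is named. For the bonds, charges are IAO charges and bond orders are Wiberg bond orders in the IAO basis.

Attention belongs on C6-C8 and O2-C4: once 24% of the stretch of the path in which the bonds change lies behind, the electronic energy at B3LYP-D3(BJ)/def2-SVP in the gas phase has come to 12.5 kcal/mol above the complex of the two partners; C6-C8 measures 2.16 Å (bond order 0.32), O2-C4 measures 2.58 Å (0.08). Where does the transition state lie? The transition state comes at 34% of the stretch of the path in which the bonds change. The blind forecast that the transition state would be central does not hold: at the transition state the two forming bonds stand, on average, at 32% of their change in bond order; under 40% counts as early and over 60% as late, so it is early; the per cent of the stretch measures something else, the place on the way.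

How high is that saddle point? The calculation gives a barrier of 18.3 kcal/mol above the complex of the two partners, in electronic energy at ωB97M-V/def2-TZVP//B3LYP-D3(BJ)/def2-SVP in the gas phase. Beside it stands a barrier of 14.2 kcal/mol above the complex of the two partners, in electronic energy at B3LYP-D3(BJ)/def2-SVP in the gas phase. The blind forecast of 14.0 kcal/mol for the barrier in electronic energy above the complex of the two partners at B3LYP-D3(BJ)/def2-SVP in the gas phase proved 0.2 kcal/mol too low, which counts as a hit.

Do the two new bonds change together or one after the other? The blind forecast that C6-C8 would change before O2-C4 along the path holds: along the path O2-C4 lags behind C6-C8. C6-C8 is half changed at 34% of the stretch of the path in which the bonds change, and O2-C4 is half changed at 70% of that stretch. As to the form of the path, the blind forecast that the path would run in one stage holds: along the path the bonds change in one stage.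

The bond to look at now is O2-C4: once 98% of the stretch of the path in which the bonds change lies behind, the electronic energy at B3LYP-D3(BJ)/def2-SVP in the gas phase has come to 15.8 kcal/mol below the complex of the two partners; C6-C8 measures 1.53 Å (bond order 0.99), O2-C4 measures 1.61 Å (0.77). The point at 98% of that stretch is not the path's end: its energy stands 12.7 kcal/mol above the minimum at the product end of the path. The step carries a -28.5 kcal/mol reaction energy between the minima at the two ends of the path, in electronic energy at B3LYP-D3(BJ)/def2-SVP in the gas phase.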